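Student: How close can one come to the barrier and the transition state of this step by reasoning from the structures alone?

Tutor: Let us start with what the forecaster could see and what it could not. It had the two drawn molecules, the bonds that change, the level and the medium, and it had no number from the calculation. The reaction it faced is `c1ccc([C:4]#[N+:6][CH2-:8])cc1.C[C:3]#[C:9]C=O>>C[C:3]1=[C:9](C=O)[CH2:8][N:6]=[C:4]1c1ccccc1`. The step drawn here, read from left to right, is a 1,3-dipolar cycloaddition of a nitrile ylide to an alkyne. Partner A is `[CH2-:8][N+:6]#[C:4]c1ccccc1`, which bears C4, N6 and C8, and partner B is `C[C:3]#[C:9]C=O`, which bears C3 and C9.

Read the drawing with me before anything else. In partner A the phenyl ring hangs on C4, C4 is joined to N6, and N6 is joined to the methylene end C8. In partner B the methyl group stands on C3 and the formyl group stands on C9, with C3 and C9 joined by the triple bond. Two new bonds must form, C4-C3 and C8-C9. The product is a five-membered ring with one nitrogen in it, and the phenyl ring, the methyl group and the formyl group all remain on that ring.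

Now follow the forecaster from these structures. The forecaster judged the dipole to be electron-rich, with its reactive end at C8, though that choice of end is probably mistaken, as the more nucleophilic end of such a nitrile ylide is usually the nitrile carbon, C4. It judged the alkyne to be strongly activated by the aldehyde group. It reasoned that C8 would seek C9, because negative charge developing there could run into the carbonyl, but it mistook C9 for the electrophilic carbon, which is C3: only attack at C3 puts that charge on C9. On those premises, the forecaster expected the phenyl group on C4 to stabilise the cationic character left at that end. It concluded that C8-C9 would be the shorter forming bond at the transition state and that C4-C3 would be the longer one. The forecaster assumed that the reactivity of both partners would decide the height of the barrier. It inferred an early transition state from that reactivity and from a strong release of energy.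

Now the calculation, one item at a time, starting with the forming bonds. The optimised structure has a C4-C3 distance of 2.28 Å at the transition state. The forecast of 2.65 Å for C4-C3 is 0.37 Å longer than the calculated value. The other forming bond comes out with a C8-C9 distance of 2.71 Å. The forecast of 2.25 Å for C8-C9 is 0.46 Å shorter than the calculated value. For scale, the product has a C4-C3 distance of 1.49 Å at the product end of the path and a C8-C9 distance of 1.50 Å.

Next comes the height of the climb. For the energies, what follows is electronic energy at ωB97M-V/def2-TZVP on geometries from B3LYP-D3(BJ)/def2-SVP in the gas phase, with each barrier counted from the separated molecules, wherever nothing else is named. Keeping the structures of the saddle point and of the minima on both sides as B3LYP-D3(BJ)/def2-SVP gave them, the barrier in electronic energy above the separated molecules in the gas phase is 5.7 kcal/mol at B3LYP/6-31G(d), 2.9 kcal/mol at ωB97X-D/def2-SVP and 3.7 kcal/mol at ωB97M-V/def2-TZVP. The blind forecast of 7.0 kcal/mol for the barrier in electronic energy above the separated molecules at ωB97M-V/def2-TZVP//B3LYP-D3(BJ)/def2-SVP in the gas phase lies 3.3 kcal/mol over the calculated value.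

What does that climb pay for? Partner A needs 7.9 kcal/mol of electronic energy to distort partner A into its transition-state shape at B3LYP-D3(BJ)/def2-SVP in the gas phase. Partner B needs 7.2 kcal/mol of electronic energy to distort partner B into its transition-state shape at B3LYP-D3(BJ)/def2-SVP in the gas phase. Set against these costs stands an electronic interaction energy of -15.3 kcal/mol between the two distorted partners at the transition state at B3LYP-D3(BJ)/def2-SVP in the gas phase.

The remaining question concerns the look of the saddle point, and one convention comes in here: charges are IAO charges and bond orders are Wiberg bond orders in the IAO basis, at B3LYP-D3(BJ)/def2-SVP. In the optimised structure stand C3-C9 with a bond order of 2.47 at the transition state and C8-N6 with a bond order of 1.52. The forming bonds themselves carry C4-C3 with a bond order of 0.26 and C8-C9 with a bond order of 0.12. Partner A has given up 0.22 e of charge at the transition state, and partner B has taken up 0.22 e of charge at the transition state. C4-C3 stands at 25% of its change in bond order at the transition state, and C8-C9 stands at 12% of its change in bond order. The two forming bonds have made 18% of their change in bond order on average. The blind forecast that the transition state would be early holds: the saddle point is early.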